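How high is the barrier of this one step? I write the step down before anything else. The step as drawn: `c1(F)ccc(-c2ccc(C(Nc3cc4[n:3]cc(CN5CCCC5)cc4cc3F)=O)cc2)cc1.c1c(ccc(c1)[CH2:9][Br:7])F>>c12cc(c[n+:3](c2cc(NC(c2ccc(cc2)-c2ccc(cc2)F)=O)c(F)c1)[CH2:9]c1ccc(cc1)F)CN1CCCC1.[Br-:7]`

What happens here is an SN2 attack on an alkyl halide by the ring nitrogen of a pyridine-type heteroarene.

Now I read the structures. N3 is the ring nitrogen of the fused ring system. On the left of the arrow it has two ring neighbours and no bond to C9. On the right it carries C9 and a formal plus charge. So N3-C9 forms. C9-Br7 breaks, and bromide stands alone with a formal minus charge. That makes one bond formed and one bond broken.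

What sits at the reacting atoms? C9 is a methylene carbon. It carries Br7 and a fluorinated benzene ring. One neighbour of N3 is a ring carbon with a hydrogen, and the other is a fusion carbon. The substrate also holds a saturated five-membered ring with its own nitrogen, and the drawing leaves that nitrogen untouched.

Three questions remain before the energy. How long are the two bonds at the saddle point? How much of each bond is there? Which partner gives electrons?

I take the lengths. In the reactant I have C9-Br7 measuring 1.96 Å at the path's start. The transition state shows N3-C9 at 1.92 Å and C9-Br7 at 2.62 Å at the transition state. In the product I have N3-C9 measuring 1.50 Å at the path's end. The three atoms are arranged with an angle N3-C9-Br7 of 162° in the transition state.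

Now the bonds themselves. One definition: GFN2-xTB provided the Wiberg bond orders and the charges. The saddle point has an N3-C9 bond order of 0.42 at the transition state and a C9-Br7 bond order of 0.39.

Then the electrons. In the calculation, the substrate has given up charge at the transition state, and the fluorobenzyl bromide has taken up charge at the transition state.

I return to my opening question.

Behind the energies and geometries stands OrbMol v2, which is a neural network potential.

One convention: barriers start from the isolated molecules, in gas-phase electronic energy, save where noted. For this step I arrive at a barrier of 24.1 kcal/mol. The path was traced from one starting conformer. The potential was built to copy ωB97M-V/def2-TZVPD.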